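`CC[CH:2]=[C:7]=O.CC(C)[CH:9]=[O:5]`

Seeing the two structures, the forecaster thought at once of O5 reaching for C7. Partner A is `CC[CH:2]=[C:7]=O`, which bears C2 and C7, and partner B is `CC(C)[CH:9]=[O:5]`, which bears O5 and C9. As drawn, C2 carries an ethyl group and stands in a double bond to C7, and C7 stands in a second double bond to the ketene oxygen. C9 carries an isopropyl group and stands in a double bond to O5. The product is drawn with a four-membered ring, a lactone. To reach it, two bonds form: C2-C9 and C7-O5. C2-C7 drops to a single bond, and so does C9-O5.

The forecaster reasoned that C7 would bear the largest positive charge of the cumulene and would be the electrophilic centre. It reasoned that O5 would be the nucleophile to seek that centre. The forecaster thought that the two partners would match well in that one direction. It thought the other pairing would be poor, on the mistaken premise that C2 and C9 should both be mildly electron-rich carbons; C9, the aldehyde's carbonyl carbon, is in fact electron-poor and electrophilic. From that supposed mismatch one would expect C7-O5 to be short at the saddle point and C2-C9 to be still long and only beginning to form. Charge was expected to accumulate on the ketene fragment as C2 reached toward C9. The forecaster pictured these two lengths as the marks of a transition state with one bond largely formed and the other still distant from its final length. The forecaster concluded that such a structure would sit at the centre of the path.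

On the energy, the forecaster argued that the step should be slow because the aldehyde oxygen would be a weak nucleophile. It assumed that the approach of the two partners would cost distortion. It judged that the ethyl and isopropyl groups would help only a little. In the forecaster's view the isopropyl group would slightly enrich the carbonyl in electrons and the ethyl group would raise the nucleophilicity of C2 only slightly. It inferred from all this a figure for the barrier above the complex of the two partners.

The geometry of the path is the natural place to begin the comparison. Along the path the bonds change in one stage. The optimised transition state has C2-C9 measuring 2.40 Å at the transition state. The forecast of 2.35 Å for C2-C9 is 0.05 Å shorter than the calculated value and counts as a hit. The carbon-oxygen bond is the other length to check. The same structure has C7-O5 measuring 1.72 Å. The forecast of 1.85 Å for C7-O5 is 0.13 Å longer than the calculated value and counts as a hit. Each new bond can then be followed into the finished ring. The ring itself has C2-C9 measuring 1.54 Å at the product end of the path and C7-O5 measuring 1.37 Å.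

Bond orders give a second view of the same geometry, and the bond orders are of Wiberg's kind, in the IAO basis, at B3LYP-D3(BJ)/def2-SVP. In these terms the calculation has C2-C9 with a bond order of 0.30 at the transition state and C7-O5 with a bond order of 0.50. Next come C2-C7 with a bond order of 1.38 and C9-O5 with a bond order of 1.42. C2-C9 has made 30% of its change in bond order, and C7-O5 has made 47% of its change in bond order. On average the two forming bonds stand at 38% of their change in bond order. The same structure has a synchronicity of 0.78 at the transition state. As for the position of the transition state, the blind forecast that the transition state would be central does not hold: the saddle point is early.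

The frontier orbitals offer a further description of the two partners. Partner A has the HOMO of partner A at -6.3 eV at B3LYP-D3(BJ)/def2-SVP and the LUMO of partner A at -1.0 eV at B3LYP-D3(BJ)/def2-SVP. Partner B has the HOMO of partner B at -6.9 eV at B3LYP-D3(BJ)/def2-SVP and the LUMO of partner B at -0.7 eV at B3LYP-D3(BJ)/def2-SVP. The gap from the HOMO of partner B to the LUMO of partner A at B3LYP-D3(BJ)/def2-SVP, 5.9 eV, is larger than the gap from the HOMO of partner A to the LUMO of partner B at B3LYP-D3(BJ)/def2-SVP, 5.5 eV.

The remaining question is what the step costs in energy. Barriers are counted from the complex of the two partners; unless something else is named they are given in electronic energy, in the gas phase, at ωB97M-V/def2-TZVP//B3LYP-D3(BJ)/def2-SVP. The cost can be split by partner. The electronic distortion energy of partner A at B3LYP-D3(BJ)/def2-SVP in the gas phase, 21.5 kcal/mol, is larger than that of partner B, 6.9 kcal/mol. Against these two costs stands an electronic interaction energy of -9.3 kcal/mol between the two distorted partners at the transition state at B3LYP-D3(BJ)/def2-SVP in the gas phase. The 21.5 kcal/mol of electronic energy to distort partner A, the 6.9 kcal/mol of electronic energy to distort partner B and the electronic interaction energy of -9.3 kcal/mol between them add up to the barrier of 19.1 kcal/mol in electronic energy above the separated molecules at B3LYP-D3(BJ)/def2-SVP in the gas phase. Across the whole step the calculation has a reaction energy of -32.5 kcal/mol in electronic energy between the minima at the two ends of the path at ωB97M-V/def2-TZVP//B3LYP-D3(BJ)/def2-SVP in the gas phase. For the climb itself, the calculation arrives at a barrier of 25.8 kcal/mol in electronic energy above the complex of the two partners at ωB97M-V/def2-TZVP//B3LYP-D3(BJ)/def2-SVP in the gas phase. The blind forecast of 33.0 kcal/mol for the barrier in electronic energy above the complex of the two partners at ωB97M-V/def2-TZVP//B3LYP-D3(BJ)/def2-SVP in the gas phase lies 7.2 kcal/mol over the calculated value.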